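`C[N:8]([CH:3]=O)[CH2:9]C`

Notes to self on this formamide. N8 carries three groups: a methyl group, the formyl carbon C3 with its oxygen, and an ethyl group attached through its methylene carbon C9. C9 holds H9 and a methyl group. Reaction as drawn: `C[N:8]([CH:3]=O)[CH2:9]C>>C/[N:8]=[CH:9]\C.O=[CH2:3]`. H9 has to move from C9 to C3. So C9-H9 breaks, C3-H9 forms, N8-C3 breaks, and C9-N8 rises to a double bond. The reacting atoms H9, C9, N8 and C3 make a ring of four atoms at the transition state.

What should the structures alone suggest? The forecaster argued that delocalization of the nitrogen lone pair into the carbonyl would strengthen N8-C3 and that this stabilization would be sacrificed at the transition state. It expected more cost from taking H9 off what it mistook for an unactivated position next to N8 (the adjacent nitrogen in fact activates that C-H somewhat) and from handing it to a carbonyl carbon that would be a poor acceptor. The forecaster concluded that these costs would push the barrier up. The forecaster judged the fragmentation strongly endothermic, and it concluded that the transition state should sit late. The forecaster expected C9-H9 to change before C3-H9 because H9 would first have to be loosened from C9. The forecaster pictured the bond changes as coupled through a single transition state, and it expected a path in one stage.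

Now the calculation. Barriers are counted from the minimum at the reactant end of the path; unless something else is named they are given in electronic energy, in the gas phase, at B3LYP-D3(BJ)/def2-SVP. The bond orders are of Wiberg's kind, in the IAO basis.

For H9 and its two carbons, C3 and C9, along with N8-C3, at 26% of the stretch of the path in which the bonds change the electronic energy at B3LYP-D3(BJ)/def2-SVP in the gas phase is 37.0 kcal/mol above the minimum at the reactant end of the path, with C3-H9 at 1.90 Å (bond order 0.03), C9-H9 at 1.11 Å (0.90), N8-C3 at 1.48 Å (0.98).

Where does the transition state lie? The transition state lies at 64% of the stretch of the path in which the bonds change. The blind forecast that the transition state would be late holds: judged by how far the bond changes have come, the transition state is late.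

Do the bonds change together or one after the other? Along the path C9-H9 and N8-C3 change together. As for C9-H9 against C3-H9, the blind forecast that C9-H9 would change before C3-H9 along the path has the numbers leaning for it: the bond orders put C9-H9 slightly ahead, though not by enough on every measure for a firm call. On the shape of the path, the forecast that the path would run in one stage holds: the path runs in one stage.

How high is the saddle point? The calculation finds a barrier of 89.1 kcal/mol in electronic energy above the minimum at the reactant end of the path at B3LYP-D3(BJ)/def2-SVP in the gas phase. Beside it stands a barrier of 87.7 kcal/mol in electronic energy above the minimum at the reactant end of the path at ωB97M-V/def2-TZVP//B3LYP-D3(BJ)/def2-SVP in the gas phase. The blind forecast of 58.0 kcal/mol for the barrier in electronic energy above the minimum at the reactant end of the path at B3LYP-D3(BJ)/def2-SVP in the gas phase came out 31.1 kcal/mol too low.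

Back to the path, and to C9-H9 and N8-C3: at 74% of the stretch of the path in which the bonds change the electronic energy at B3LYP-D3(BJ)/def2-SVP in the gas phase is 83.2 kcal/mol above the minimum at the reactant end of the path, with C3-H9 at 1.16 Å (bond order 0.75), C9-H9 at 1.72 Å (0.11), N8-C3 at 1.85 Å (0.38). The point at 74% of that stretch is not the path's end: its energy stands 41.1 kcal/mol above the minimum at the product end of the path. The step carries a 42.1 kcal/mol reaction energy in electronic energy between the minima at the two ends of the path at B3LYP-D3(BJ)/def2-SVP in the gas phase.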